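What can be read off the drawings before any energy is known? In `C=C[C:5](C(=O)OC)=[N+:4]=[N-:2]` the diazo carbon C5 carries a vinyl group and a methyl ester group, and N2 is the terminal nitrogen of the diazo unit. In `C[C:9]#[C:8]Br` the triple bond lies between C9, which bears a methyl group, and C8, which bears the bromine atom. The product `C=C[C@@:5]1(C(=O)OC)[N:4]=[N:2][C:9](C)=[C:8]1Br` is a ring of five atoms as drawn. To get there, C5-C8 forms and N2-C9 forms, while C8-C9 drops to a double bond and C5-N4 drops to a single bond.

How high should the climb be? The forecaster reasoned that the ester group would take electron density from C5 and that the vinyl group would extend conjugation through the diazo unit. It reasoned that both groups should raise the barrier against a bare diazoalkane, since this conjugation would have to be partly given up. The forecaster judged the alkyne to be only weakly activated by its methyl group and its bromine. For the reaction energy, the forecaster argued that trading pi bonds for two new sigma bonds should release much energy, and that lost conjugation would temper the release.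

What has to be fixed before a number means anything? The convention: what follows is electronic energy at ωB97M-V/def2-TZVP on geometries from B3LYP-D3(BJ)/def2-SVP in the gas phase wherever nothing else is named, with each barrier counted from the separated molecules. With that settled, the saddle point, with the ester carbonyl group s-trans to the reacting C5-N4 double bond, stands at a barrier in electronic energy above the separated molecules at ωB97M-V/def2-TZVP//B3LYP-D3(BJ)/def2-SVP in the gas phase that comes to 20.8 kcal/mol. On this height, the blind forecast of 21.0 kcal/mol for the barrier in electronic energy above the separated molecules at ωB97M-V/def2-TZVP//B3LYP-D3(BJ)/def2-SVP in the gas phase was 0.2 kcal/mol too high, which counts as a hit. Across the whole step the calculation finds a -47.4 kcal/mol reaction energy in electronic energy between the separate, relaxed molecules of the two sides at ωB97M-V/def2-TZVP//B3LYP-D3(BJ)/def2-SVP in the gas phase. The blind forecast of -33.0 kcal/mol for the reaction energy in electronic energy between the separate, relaxed molecules of the two sides at ωB97M-V/def2-TZVP//B3LYP-D3(BJ)/def2-SVP in the gas phase was 14.4 kcal/mol too high.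

Which number would another level quote for the same geometries? Side by side, the barrier in electronic energy above the separated molecules in the gas phase, always with the saddle point and the minima on both sides as optimised at B3LYP-D3(BJ)/def2-SVP, comes to 16.3 kcal/mol at B3LYP-D3(BJ)/def2-SVP, 14.5 kcal/mol at B3LYP-D3(BJ)/6-31G(d), 16.6 kcal/mol at PBE0-D3(BJ)/def2-SVP, 21.1 kcal/mol at ωB97X-D/def2-SVP and 20.8 kcal/mol at ωB97M-V/def2-TZVP. Against the level of the geometry itself, three shifts can be named. With the other basis set, in electronic energy in the gas phase, the change from B3LYP-D3(BJ)/def2-SVP to B3LYP-D3(BJ)/6-31G(d)//B3LYP-D3(BJ)/def2-SVP lowers the barrier, counted from the separated molecules, by 1.7 kcal/mol. For the second functional, in electronic energy in the gas phase, the change from B3LYP-D3(BJ)/def2-SVP to PBE0-D3(BJ)/def2-SVP//B3LYP-D3(BJ)/def2-SVP moves the barrier, counted from the separated molecules, by 0.3 kcal/mol, which counts as about the same. And for the third, in electronic energy in the gas phase, the change from B3LYP-D3(BJ)/def2-SVP to ωB97X-D/def2-SVP//B3LYP-D3(BJ)/def2-SVP raises the barrier, counted from the separated molecules, by 4.9 kcal/mol.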